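`C[Si](C)(C)C[C@H:5]1[CH:2]=[N:7][CH2:3]1`

I start with what stays the same. Both reactants hold a four-membered ring with one nitrogen and one carbon-nitrogen double bond. Both open to a chain with two double bonds. The labels are shared too. The ring runs C5, C2, N7, C3 and back to C5. C5-C3 breaks, and that opens the ring. C5-C2 rises to a double bond. N7-C3 rises to a double bond. C2-N7 drops to a single bond. C3 is a methylene carbon in both reactions, and C2 carries one hydrogen.

Now the one change. Here are the two reactions, written out: `C[Si](C)(C)C[C@H:5]1[CH:2]=[N:7][CH2:3]1>>C[Si](C)(C)C/[CH:5]=[CH:2]/[N:7]=[CH2:3]` and `CC(C)[C@H:5]1[CH:2]=[N:7][CH2:3]1>>CC(C)/[CH:5]=[CH:2]/[N:7]=[CH2:3]`. The group on C5 is (trimethylsilyl)methyl in the one and isopropyl in the other. Nothing else differs. C5 is a reacting atom. It is one end of the breaking bond C5-C3, and it is also one end of C5-C2. The group therefore sits directly on an atom that loses a bond.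

That leaves me three questions. How far apart are the two barriers? What does the transition state look like in each member? Where does each reaction end?

I take the barriers now, and I fix the convention for them: barriers are counted from the reactant at its lowest located minimum; unless something else is named they are given in electronic energy, in the gas phase, at ωB97M-V/def2-TZVP//B3LYP-D3(BJ)/def2-SVP. With that in place, I compare the two members. Going from the isopropyl member to the (trimethylsilyl)methyl member lowers the barrier in electronic energy above the reactant at its lowest located minimum at ωB97M-V/def2-TZVP//B3LYP-D3(BJ)/def2-SVP in the gas phase by 3.0 kcal/mol, from 36.2 kcal/mol to 33.2 kcal/mol.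

Next I go to the transition states. The bond to look at is C5-C3, the one with the group at its end. I also need a measure of how far a bond has come, and here it is: by bond order is meant the Wiberg bond order in the IAO basis, at B3LYP-D3(BJ)/def2-SVP. How long is C5-C3 in each member, and how much of its change has it made? The two members are about the same in the C5-C3 distance and the share of its change in bond order that C5-C3 has made, all at the transition state.

Where does each saddle point stand along the path? For this step, the transition state is central in both members.

I move on to the far end of the path, the open chain in each member. The reaction energy in electronic energy between the separate, relaxed molecules of the two sides at ωB97M-V/def2-TZVP//B3LYP-D3(BJ)/def2-SVP in the gas phase for the isopropyl member, -4.3 kcal/mol, is higher than that for the (trimethylsilyl)methyl member, -6.4 kcal/mol.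

One look at the two barriers remains, this time on the geometries' own footing. The barrier in electronic energy above the reactant at its lowest located minimum at B3LYP-D3(BJ)/def2-SVP in the gas phase for the isopropyl member, 33.2 kcal/mol, is higher than that for the (trimethylsilyl)methyl member, 30.1 kcal/mol.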